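Let's begin with the drawing, and look at it before you ask about any energy: `F[C:4][Cl:7].COC[SiH:9](C)C>>COC[Si:9](C)(C)[C@H:4](F)[Cl:7]`. On the left, C4 carries a fluorine and Cl7, and it has no other neighbour. Si9 carries two methyl groups, a methoxymethyl group and H9. On the right, C4 carries fluorine, Cl7, the former H9 and Si9. Which bonds change? C4-Si9 forms, C4-H9 forms, and Si9-H9 breaks. The step drawn here, read from left to right, is an insertion of a singlet carbene into the Si-H bond of a hydrosilane.

Now I have three questions for you. How high is the barrier of this step? Does that number stay put when you count from another starting point? Does it stay put when you change the level of theory?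

We need a convention before any number: here the level is ωB97M-V/def2-TZVP//B3LYP-D3(BJ)/def2-SVP in the gas phase, energies are told in electronic energy and a barrier is measured from the separated molecules, save where something else is named. On that footing, the calculation gives a 5.3 kcal/mol barrier above the separated molecules, in electronic energy at ωB97M-V/def2-TZVP//B3LYP-D3(BJ)/def2-SVP in the gas phase.

But the two partners also form a complex, and that complex is a second possible zero. What does the climb look like from there? You get an 8.2 kcal/mol barrier above the complex of the two partners, in electronic energy at ωB97M-V/def2-TZVP//B3LYP-D3(BJ)/def2-SVP in the gas phase. And how far apart do the two zeros lie at the level of the geometries? Counted from the complex of the two partners the barrier in electronic energy at B3LYP-D3(BJ)/def2-SVP in the gas phase is 4.5 kcal/mol higher than counted from the separated molecules. Keep basis-set superposition in mind: with a double-zeta basis, partners that sit close use each other's basis functions, so the complex and the saddle point both come out a few kcal/mol too low relative to the separated molecules.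

Let's turn to the level of theory, so keep your eye on the one saddle point. What does each method make of it? Keeping the structures of the saddle point and of the minima on both sides as B3LYP-D3(BJ)/def2-SVP gave them, the barrier in electronic energy above the separated molecules in the gas phase is 3.0 kcal/mol at B3LYP-D3(BJ)/def2-SVP, 4.3 kcal/mol at B3LYP-D3(BJ)/def2-TZVP, 3.3 kcal/mol at M06-2X/6-311+G(d,p) and 5.3 kcal/mol at ωB97M-V/def2-TZVP. What shift do you read against the level of the geometries? Going from B3LYP-D3(BJ)/def2-SVP to B3LYP-D3(BJ)/def2-TZVP//B3LYP-D3(BJ)/def2-SVP, in electronic energy in the gas phase, raises the barrier, counted from the separated molecules, by 1.3 kcal/mol. And the remaining comparison? Going from B3LYP-D3(BJ)/def2-SVP to M06-2X/6-311+G(d,p)//B3LYP-D3(BJ)/def2-SVP, in electronic energy in the gas phase, moves the barrier, counted from the separated molecules, by 0.3 kcal/mol: the two values count as about the same.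

Finally, where does the step lead? The step shows a reaction energy of -70.8 kcal/mol between the minima at the two ends of the path, in electronic energy at B3LYP-D3(BJ)/def2-SVP in the gas phase. The calculation also gives a reaction energy of -69.6 kcal/mol between the minima at the two ends of the path, in electronic energy at ωB97M-V/def2-TZVP//B3LYP-D3(BJ)/def2-SVP in the gas phase.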